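This case begins with what a forecaster had in hand: the structures, the bonds that change, the level, the medium and the question asked. It had no number of the calculation, neither an energy nor a distance.

The step as drawn is `C[N-:8][N+:2]#[C:6]C(F)(F)F.FC[C:9]#[CH:5]>>C[n:8]1[n:2][c:6](C(F)(F)F)[c:9](CF)[cH:5]1`. The step drawn here, read from left to right, is a 1,3-dipolar cycloaddition of a nitrile imine to an alkyne. Partner A is `C[N-:8][N+:2]#[C:6]C(F)(F)F`, which bears N2, C6 and N8, and partner B is `[CH:5]#[C:9]CF`, which bears C5 and C9. Read off the drawing, partner A carries a methyl group on N8 and a trifluoromethyl group on C6, with N2 between them. Partner B carries a fluoromethyl group on C9, and its other alkyne carbon, C5, bears hydrogen. Two bonds form, C6-C9 and N8-C5, and the product is a ring of five atoms that holds the methyl group on N8, the trifluoromethyl group on C6 and the fluoromethyl group on C9.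

The forecaster reasoned that the trifluoromethyl group would make C6 electrophilic and would lower the empty orbital of the dipole. It judged the fluoromethyl group on C9 to be only weakly withdrawing. It inferred that the larger filled-orbital lobe of the alkyne should sit on the terminal carbon C5. The best electronic match would then join C6 to C5. The drawn step joins C6 to C9 and N8 to C5. The forecaster concluded that this orientation would be the electronically less favoured one. It expected a barrier somewhat above that of the other orientation. It reasoned that nitrile imines should still be reactive dipoles, and it reasoned that bringing two molecules together would add an entropy penalty.

As to the geometry, the forecaster reasoned that the mismatched preferences of the two termini should keep either bond from running far ahead of the other. It expected C6-C9 to come out slightly shorter than N8-C5, since carbon-carbon bonding to the dipole carbon should usually lead. It expected both distances to stay well above their final values and the alkyne to be only gently bent. The forecaster inferred an early transition state, since the closure of the ring should be strongly exergonic.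

With that reasoning laid out, the calculation can speak to each item in turn. Unless something else is named, barriers are counted from the separated molecules and given in free energy (low modes after Grimme, 1 M), in the gas phase, at ωB97M-V/def2-TZVP//B3LYP-D3(BJ)/def2-SVP. How high is the barrier? With the saddle point and the minima on both sides kept as optimised at B3LYP-D3(BJ)/def2-SVP, the barrier in free energy (low modes after Grimme, 1 M) above the separated molecules in the gas phase comes to 13.8 kcal/mol at B3LYP-D3(BJ)/def2-SVP, 15.9 kcal/mol at M06-2X/6-31G(d), 19.9 kcal/mol at M06-2X/def2-TZVP, 16.6 kcal/mol at ωB97X-D/def2-SVP and 18.4 kcal/mol at ωB97M-V/def2-TZVP. The blind forecast of 23.0 kcal/mol for the barrier in free energy (low modes after Grimme, 1 M) above the separated molecules at ωB97M-V/def2-TZVP//B3LYP-D3(BJ)/def2-SVP in the gas phase was 4.6 kcal/mol too high.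

Where do the forming bonds stand at the saddle point? The optimised structure has a C6-C9 distance of 2.38 Å at the transition state. The forecast of 2.28 Å for C6-C9 was 0.10 Å too short, which counts as a hit. Across the ring the structure shows an N8-C5 distance of 2.40 Å. The forecast of 2.42 Å for N8-C5 was 0.02 Å too long, which counts as a hit. The product end of the path has a C6-C9 distance of 1.42 Å at the product end of the path and an N8-C5 distance of 1.36 Å.

What does it take to reach the saddle-point geometry? The electronic distortion energy of partner B at B3LYP-D3(BJ)/def2-SVP in the gas phase, 4.4 kcal/mol, is smaller than that of partner A, 9.7 kcal/mol. Opposite these two costs stands an electronic interaction energy of -12.2 kcal/mol between the two distorted partners at the transition state at B3LYP-D3(BJ)/def2-SVP in the gas phase. The path has a single stage. Its overall balance is a reaction energy of -101.6 kcal/mol at ωB97M-V/def2-TZVP//B3LYP-D3(BJ)/def2-SVP in the gas phase, in free energy (low modes after Grimme, 1 M), between the separate, relaxed molecules of the two sides.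

Charges are IAO charges and bond orders are Wiberg bond orders in the IAO basis, at B3LYP-D3(BJ)/def2-SVP. The optimised transition state holds C6-C9 with a bond order of 0.20 at the transition state and N8-C5 with a bond order of 0.19. Among the bonds already present in the partners it has N2-N8 with a bond order of 1.55, C6-N2 with a bond order of 2.02 and C9-C5 with a bond order of 2.64. At the transition state, C6-C9 and N8-C5 are about equally far along, with a synchronicity of 0.99 at the transition state. How far along the path does this place the saddle point? The two forming bonds have made 15% of their change in bond order on average at the transition state. The blind forecast that the transition state would be early holds: this is an early transition state.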